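Question: for the rearrangement `c1ccc(/[CH:5]=[CH:4]\[CH2:2][O:9][CH:8]=[CH2:7])nc1>>c1ccc([C@H:5]([CH2:7][CH:8]=[O:9])[CH:4]=[CH2:2])nc1`, where along the path do the bonds change, where does the transition state lie, and how high is the barrier?

Start with the reactant as drawn, `[CH2:7]=[CH:8][O:9][CH2:2]/[CH:4]=[CH:5]\c1ccccn1`. An oxygen atom, O9, links a vinyl group made of C8 and C7 to a methylene carbon, C2. C2 is joined to C4, and C4 is doubly bonded to C5 with the cis arrangement. C5 bears a pyridyl ring, attached at the ring carbon next to nitrogen. In the product `[CH2:2]=[CH:4][C@@H:5]([CH2:7][CH:8]=[O:9])c1ccccn1` the pyridyl ring is still on C5, which has become a stereocentre carrying a vinyl group and a chain that ends in an aldehyde. The list of changes can be read from these two drawings. C7-C5 forms. O9-C2 breaks. C8-O9 rises to a double bond and C2-C4 rises to a double bond. C7-C8 drops to a single bond and C4-C5 drops to a single bond. The reacting atoms C5, C4, C2, O9, C8 and C7 form a ring of six atoms at the transition state, and its shape is a boat.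

What would one expect from the structures alone? The forecaster reasoned that the breaking of the carbon-oxygen bond should run ahead of the making of the carbon-carbon bond, since the oxygen would be stabilised as the carbonyl group develops and the allylic part would be stabilised by delocalisation into the pyridyl ring. The forecaster thought that a carbonyl group in place of a vinyl ether should release energy, so the transition state was expected to come early. A pericyclic step of this kind should pass through a single saddle point with no intermediate. For the barrier, the forecaster assumed a usual value for an allyl vinyl ether, expected the pyridyl group to take something off it, and expected the boat shape to add something back.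

Now follow the path from the reactant end. Two conventions come in here: bond orders are Wiberg bond orders in the IAO basis, and what follows is electronic energy at B3LYP-D3(BJ)/def2-SVP in the gas phase wherever nothing else is named, with each barrier counted from the minimum at the reactant end of the path. The thing to look at on the way up is the ether bond beside the gap between the two carbon termini: at 24% of the stretch of the path in which the bonds change the electronic energy at B3LYP-D3(BJ)/def2-SVP in the gas phase is 30.6 kcal/mol above the minimum at the reactant end of the path, with C7-C5 at 2.66 Å (bond order 0.11), O9-C2 at 1.83 Å (0.58). As for the summit, the transition state lies at 41% of the stretch of the path in which the bonds change. On its position: the blind forecast that the transition state would be early does not hold: judged by how far the bond changes have come, the transition state is central. The top of the path corresponds to a barrier in electronic energy above the minimum at the reactant end of the path at B3LYP-D3(BJ)/def2-SVP in the gas phase that comes to 34.1 kcal/mol. Single-point refinement on the same geometry yields a barrier in electronic energy above the minimum at the reactant end of the path at ωB97M-V/def2-TZVP//B3LYP-D3(BJ)/def2-SVP in the gas phase that comes to 41.3 kcal/mol. The blind forecast of 29.0 kcal/mol for the barrier in electronic energy above the minimum at the reactant end of the path at B3LYP-D3(BJ)/def2-SVP in the gas phase came out 5.1 kcal/mol too low.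

Beyond the summit the quantity to watch is the distance between C7 and C5, with O9 and C2 moving apart. Near the product end, at 97% of the stretch of the path in which the bonds change the electronic energy at B3LYP-D3(BJ)/def2-SVP in the gas phase is 7.4 kcal/mol above the minimum at the reactant end of the path, with C7-C5 at 1.70 Å (bond order 0.88), O9-C2 at 2.53 Å (0.02). Turning to the sequence of the two bonds, the blind forecast that O9-C2 would change before C7-C5 along the path holds: along the path O9-C2 changes before C7-C5. Regarding the number of stages, the forecast that the path would run in one stage holds: the path runs in one stage.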